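`O=c1o[cH:7][c:1](C(F)(F)F)[cH:6][cH:9]1.CO[C:8]#[C:5]C`

What has to be made and broken among C9, C8, C7 and C5? Take the reaction as drawn: `O=c1o[cH:7][c:1](C(F)(F)F)[cH:6][cH:9]1.CO[C:8]#[C:5]C>>CO[C:8]1=[C:5](C)[C@@H:7]2OC(=O)[C@H:9]1[CH:6]=[C:1]2C(F)(F)F`. As drawn, from left to right, this step is a Diels-Alder reaction of a 2-pyrone with an alkyne.

On the left stands the pyrone, a six-membered ring of one oxygen and five carbons, with a carbonyl carbon next to that oxygen. Walk round it from the ring oxygen and you meet C7, C1, C6, C9 and then the carbonyl carbon. C7, C6 and C9 each carry one hydrogen, and C1 carries the trifluoromethyl group. Beside the pyrone stands the alkyne, C8 triple-bonded to C5, with a methoxy group on C8 and a methyl group on C5.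

Which atoms meet? C7-C5 is a new bond, and it links the ring carbon next to the ring oxygen to the alkyne carbon with the methyl group. C9-C8 is the other new bond, and it links the ring carbon next to the carbonyl carbon to the alkyne carbon with the methoxy group.

Is any bond lost outright? You will find none in the drawing; what you find are changes of bond type. C9-C6 drops to a single bond, C1-C7 drops to a single bond, and C6-C1 rises to a double bond. C8-C5, triple on the left, is double on the right.

And what is the product? It is a bicycle with C7 and C9 as bridgeheads, each bearing one hydrogen. Three two-atom links join them: C5 and C8, C1 and C6, and the ring oxygen with the carbonyl carbon.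

By reaction energy is meant the difference between the separate, relaxed molecules of the two sides; both levels are run on one set of geometries, from B3LYP-D3(BJ)/def2-SVP; the comparison is of electronic energies in the gas phase. This step's reaction energy reads -44.5 kcal/mol at B3LYP-D3(BJ)/def2-SVP and -37.9 kcal/mol at B3LYP-D3(BJ)/def2-TZVP; the shift is +6.6 kcal/mol. Among the 389 steps counted for this class, the shift has a median of +7.0 kcal/mol, eight of ten from +6.3 kcal/mol to +8.0 kcal/mol; among those counted, this step lies inside that span. As to a further step of the class, add 7.0 kcal/mol to the value at B3LYP-D3(BJ)/def2-SVP, and the result estimates its reaction energy at B3LYP-D3(BJ)/def2-TZVP, allowing 1.0 kcal/mol (how far the span above reaches from its median); such a margin covers the move from one level to the other and says nothing of the error left at the second. Applied to this step, the rule turns -44.5 kcal/mol into -37.5 kcal/mol (plus 7.0 kcal/mol), against -37.9 kcal/mol at B3LYP-D3(BJ)/def2-TZVP, a gap of 0.4 kcal/mol, inside the margin. This step's reaction energy is better taken from ωB97M-V/def2-TZVP, which on the same geometries gives -47.0 kcal/mol.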